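Let us begin with what the forecaster could see and what it could not: it had the structures, the bonds that change, the level and the medium, and it had none of the calculation's numbers. We put the same drawing on the board: `C[C:3]1=[C:8](C2CC2)[C@@H:5]2CC[C@H:2]1[C:7]2=[O:6]>>C[C:3]1=[CH:2]CC[CH:5]=[C:8]1C1CC1.[C-:7]#[O+:6]`.

Let us walk around the left side. There are two bridgeheads, C2 and C5, each carrying one hydrogen. Three bridges join them. One is the single carbon C7, which carries O6. One is a pair of methylene groups. The third is the alkene, with C3 bonded to C2 and C8 bonded to C5. C3 bears a methyl group, and C8 bears a cyclopropyl group. On the right stands a six-membered ring with two double bonds, and carbon monoxide stands apart from it.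

Now we compare the two sides bond by bond. C5-C7 and C2-C7 break. C5-C8 rises to a double bond, C3-C2 rises to a double bond, C7-O6 rises to a triple bond, and C8-C3 drops to a single bond.

As drawn, from left to right, this step is a cheletropic loss of carbon monoxide from a cyclic ketone to a diene.

The forecaster reasoned that the conjugated diene and the very stable small molecule would make the step strongly downhill, and it expected a low barrier. It also expected the methyl group and the cyclopropyl group to donate into the developing diene. That donation should lower the barrier somewhat further. The cyclopropyl group was thought to be the stronger donor. C5-C7, next to it, should therefore stretch further than C2-C7 at the transition state. The forecaster expected that difference to stay mild, since the bridge bonds should break nearly in synchrony. A low barrier and a strongly downhill step should then give an early transition state, one that looks like the reactant.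

Now we leave the forecast and go to the energies. Barriers are counted from the reactant at its lowest located minimum; unless something else is named they are given in electronic energy, in the gas phase, at ωB97X-D/def2-SVP//B3LYP-D3(BJ)/def2-SVP. Beside the equation on the board we write a reaction energy of 17.6 kcal/mol in electronic energy between the separate, relaxed molecules of the two sides at ωB97X-D/def2-SVP//B3LYP-D3(BJ)/def2-SVP in the gas phase. The forecast of a strongly downhill step does not hold at this level: in electronic energy the step is uphill.

How high does the saddle point stand? With the saddle point and the minima on both sides kept as optimised at B3LYP-D3(BJ)/def2-SVP, the barrier in electronic energy above the reactant at its lowest located minimum in the gas phase comes to 37.0 kcal/mol at B3LYP-D3(BJ)/def2-SVP, 38.3 kcal/mol at M06-2X/6-311+G(d,p), 39.0 kcal/mol at M06-2X/6-31G(d), 38.4 kcal/mol at M06-2X/def2-TZVP and 44.9 kcal/mol at ωB97X-D/def2-SVP. The blind forecast of 17.0 kcal/mol for the barrier in electronic energy above the reactant at its lowest located minimum at ωB97X-D/def2-SVP//B3LYP-D3(BJ)/def2-SVP in the gas phase lies 27.9 kcal/mol under the calculated value.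

Next we take the two bridge bonds and ask how stretched they are. The reactant has C5-C7 at 1.54 Å at the reactant end of the path and C2-C7 at 1.54 Å. The optimised structure then has C5-C7 at 2.06 Å at the transition state, and the forecast of 2.15 Å for C5-C7 is 0.09 Å longer than the calculated value and counts as a hit. On the other side of C7 stands C2-C7 at 2.10 Å; the forecast of 2.05 Å for C2-C7 is 0.05 Å shorter than the calculated value and counts as a hit.

A distance on the board tells us where the atoms are, and we also want to know what the bonding is doing. Bond orders are Wiberg bond orders in the IAO basis and charges are IAO charges, at B3LYP-D3(BJ)/def2-SVP. The bond order of C5-C7 at the transition state, 0.42, and that of C2-C7, 0.40, are about the same.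

What is happening in the ring at that same point? Around it we write C5-C8 with a bond order of 1.35 at the transition state, C3-C2 with a bond order of 1.37 and C8-C3 with a bond order of 1.34. The carbonyl group on its way out shows C7-O6 with a bond order of 2.19.

We stay with the carbon of that group for a moment. C7 carries 0.40 e on C7 at the reactant end of the path, and then 0.18 e on C7 at the transition state.

Now we come back to the two bridge bonds and measure their progress. C5-C7 has covered 54% of the way to its product bond order, and C2-C7 has covered 57% of the way to its product bond order. On average the two breaking bonds stand at 56% of their change in bond order, and the structure has a synchronicity of 0.97 at the transition state. C2-C7 and C5-C7 are about equally far along at the transition state. The path runs in one stage.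

One question remains on the board, the position of the saddle point along the path: the blind forecast that the transition state would be early does not hold: the transition state is central. With the geometries unchanged, a better level, ωB97M-V/def2-TZVP, gives this step a reaction energy of +10.1 kcal/mol.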